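How far along its path does the saddle point of this step lie, and does it stand where others of its kind stand?

Let us begin with what the drawing shows at the reacting atoms, in `FC(F)(F)c1ccc([N:7]=[N+:1]=[N-:3])cc1.C=CC[CH:9]=[CH2:2]>>C=CC[C@@H:9]1[N:7](c2ccc(C(F)(F)F)cc2)[N:1]=[N:3][CH2:2]1`. On the left stands the azide `[N-:3]=[N+:1]=[N:7]c1ccc(C(F)(F)F)cc1`, a chain of three nitrogens. Its end atom N7 carries a benzene ring, and that ring bears a trifluoromethyl group in the para position to N7. The middle atom N1 carries the formal plus charge, and the other end atom N3 carries the formal minus charge and no substituent. Beside it stands `C=CC[CH:9]=[CH2:2]`, a five-carbon chain with a carbon-carbon double bond at each end. Just one of those double bonds reacts, the one between C9 and C2. C2 is a methylene end with two hydrogens. C9 carries one hydrogen and a methylene group, and that methylene leads on to the other double bond, which stays untouched in the product.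

The step drawn here, read from left to right, is a 1,3-dipolar cycloaddition of an azide to an alkene.

Now follow the atoms through the step. N7-C9 forms, a new bond between the nitrogen that carries the benzene ring and the alkene carbon that carries the chain. N3-C2 forms, a new bond between the unsubstituted end of the azide and the methylene end. N7-N1 drops to a single bond, and C9-C2 drops to a single bond. Each new bond links a nitrogen to a carbon, so the end atoms N7 and N3 are the two points of attachment, and N1 gains no new neighbour. The product `C=CC[C@H:9]1[CH2:2][N:3]=[N:1][N:7]1c1ccc(C(F)(F)F)cc1` holds a ring of five atoms: N7, N1, N3, C2 and C9. On that ring N7 keeps its benzene ring with the trifluoromethyl group, and C2 keeps its two hydrogens. C9 has four different neighbours in the product: N7, C2, a hydrogen and the chain with the untouched double bond. The formal charges on N1 and N3 are gone from the product as drawn. The path from the saddle point down to both ends lets us ask how far N7-C9 and N3-C2 have come.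

A bond's progress is the share made of its change in Wiberg bond order from end to end of the path; the energies, electronic, in the gas phase, at B3LYP-D3(BJ)/def2-SVP, count from the complex of the two partners. 18.9 kcal/mol up to the saddle point, -22.4 kcal/mol from end to end of the path. The saddle point has N7-C9 at 2.21 Å (bond order 0.29) and N3-C2 at 2.09 Å (bond order 0.39). On the mean the two forming bonds have come 35% of their way at the saddle point; the 434 steps of its class computed alike show a median of 35%, eight of ten between 26% and 39%: this step lies inside that span. Halved at the median of their reaction energies, -21.0 kcal/mol, these steps show a median of 34% at the saddle points of the more downhill half and of 37% in the other half: in this class the bonds have come less far at the saddle points of the more downhill steps; this step is of the more downhill half. Three classes computed alike, in the order of their median reaction energies, each with that median and with the median of how far the bonds have come at its saddle points: 273 steps of the kind a 1,3-dipolar cycloaddition of a nitrile imine to an alkene: -56.0 kcal/mol, 23%; this step's own class, 434 steps: -21.0 kcal/mol, 35%; 143 steps of the kind a [2+2] cycloreversion of a beta-lactone to a ketene and a carbonyl compound: +25.4 kcal/mol, 62%. In this step's class the bonds have come within 9 points of the class's median in eight of ten or more of the steps: so much to allow for on a next step of the class; less far the more downhill that next step is.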